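Let us start with the bookkeeping of bonds. In `C[CH:4]([N:7]=O)[C:5](N)=[O:8]` the nitroso nitrogen N7 sits on the carbon C4, and next door stands the amide carbon C5 with its carbonyl oxygen O8. In `C/[CH:4]=[C:5](\N)[O:8][N:7]=O` that nitrogen has moved to the oxygen. What has to happen for that? C4-N7 breaks, and N7-O8 forms. Look at what the drawings do with the two bonds in between. C4-C5 rises to a double bond, and C5-O8 drops to a single bond. So the nitroso group travels from carbon to oxygen across the amide carbon, and you end with a nitrite ester of an enol.

How do the reacting atoms lie at the saddle point? C4, C5, O8 and N7 form a ring of four atoms there.

Now you need an energy, and with it a convention. Here it is: barriers are counted from the minimum at the reactant end of the path; unless something else is named they are given in electronic energy, in the gas phase, at B3LYP-D3(BJ)/def2-SVP. The saddle point and the minima on both sides of it were optimised at that level, and every other level you meet below is a single point on those structures.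

Two things are open. What does the dispersion term do to this barrier? And what does the change to the other functional with its other basis set do to it?

Take the dispersion term to begin with: at B3LYP-D3(BJ)/def2-SVP, in electronic energy, the D3(BJ) dispersion term moves the barrier, counted from the minimum at the reactant end of the path, by 0.5 kcal/mol, which counts as about the same.

Then comes the second change of level, where the calculation finds that in electronic energy in the gas phase, the change from B3LYP-D3(BJ)/def2-SVP to ωB97M-V/def2-TZVP//B3LYP-D3(BJ)/def2-SVP raises the barrier, counted from the minimum at the reactant end of the path, by 7.8 kcal/mol.

How high, then, is the barrier itself at each of the three levels? For this one saddle point, keeping the structures of the saddle point and of the minima on both sides as B3LYP-D3(BJ)/def2-SVP gave them, the barrier in electronic energy above the minimum at the reactant end of the path in the gas phase is 34.4 kcal/mol at B3LYP-D3(BJ)/def2-SVP, 33.9 kcal/mol at B3LYP/def2-SVP and 42.2 kcal/mol at ωB97M-V/def2-TZVP.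

And what of the energy of the step from end to end? At the geometry's own level the computed result is a reaction energy in electronic energy between the minima at the two ends of the path at B3LYP-D3(BJ)/def2-SVP in the gas phase that comes to 31.9 kcal/mol. With the dispersion term left out you have a reaction energy in electronic energy between the minima at the two ends of the path at B3LYP/def2-SVP//B3LYP-D3(BJ)/def2-SVP in the gas phase that comes to 30.9 kcal/mol. The third level yields a reaction energy in electronic energy between the minima at the two ends of the path at ωB97M-V/def2-TZVP//B3LYP-D3(BJ)/def2-SVP in the gas phase that comes to 33.2 kcal/mol.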